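The ring of atoms in which the bonds change holds four atoms at the saddle point of the step `[H]/N=[CH:8]/[NH:4][C:5](=C)[OH:7]>>[H]/N=[CH:8]/[OH:7].C=[C:5]=[NH:4]`. The steps of one class all share one pattern of changing bonds between the same elements; in this step a carbon-oxygen bond forms, a carbon-nitrogen bond breaks, a carbon-oxygen bond breaks and a carbon-nitrogen single bond becomes a double bond; the members are steps that start from one molecule, taken from two public data sets and computed anew. In the steps of one class the same bonds change and the same ones share an atom; the members have at most 10 non-hydrogen atoms. The four atoms of that ring are C8, N4, C5 and O7. The reactant is an open chain of six non-hydrogen atoms. C8 bears one hydrogen, a double bond to an imine nitrogen that carries a hydrogen of its own, and a single bond to N4. N4 bears one hydrogen and links C8 to C5. C5 bears a methylene end through a carbon-carbon double bond and a hydroxyl group through O7, and this pairing of a double bond and a hydroxyl group on one carbon makes the fragment an enol. O7 bears the hydroxyl hydrogen. In the step, C8-O7 forms and N4-C8 breaks. C5-O7 breaks, and N4-C5 rises to a double bond. The chain is cut into two molecules. In one, C8 bears its hydrogen, the imine nitrogen and the hydroxyl group. In the other, C5 stands between two double bonds, one to the methylene end and one to N4, which bears its hydrogen. One level throughout, B3LYP-D3(BJ)/def2-SVP, gas phase, geometries and harmonic frequencies included; in this class one molecule passes through the saddle point; each barrier is taken from the minimum at the reactant end of the path. A barrier with zero-point energy is the electronic barrier plus the change in the energy that vibrations retain at absolute zero. This step has an electronic barrier of 88.3 kcal/mol; with zero-point energy it stands at 84.9 kcal/mol: a correction of -3.4 kcal/mol. The class is counted over 134 steps: their median correction is -3.2 kcal/mol, and four in five of them fall between -4.0 kcal/mol and -2.3 kcal/mol; the step told here lies inside that range. For a further step of the class: its electronic barrier less 3.2 kcal/mol, margin 0.9 kcal/mol: enough in at least four of five counted steps. On this step the rule predicts 85.1 kcal/mol, the calculation finds 84.9 kcal/mol, 0.2 kcal/mol away, inside the margin.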